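Which bonds have to be made, and which given up, between the labelled atoms of `C[C:3]#[N+:9][S-:7].CO[C@@H](C)[CH:4]=[O:1]>>CO[C@@H](C)[C@H:4]1[S:7][N:9]=[C:3](C)[O:1]1`?

The step drawn here, read from left to right, is a 1,3-dipolar cycloaddition of a nitrile sulfide to a carbonyl group.

Two bonds form: C3-O1 and S7-C4. O1-C4, the carbonyl double bond, drops to a single bond. C3-N9 is a triple bond on the left of the arrow and a double bond on the right. No atom leaves its partner.

What are the two molecules on the left? One is the nitrile sulfide `C[C:3]#[N+:9][S-:7]`, a chain of C3, N9 and S7 with a methyl group on C3, a formal positive charge on N9 and a formal negative charge on S7. The other is the aldehyde `CO[C@@H](C)[CH:4]=[O:1]`. Its carbonyl carbon C4 bears one hydrogen and a stereocentre that carries a methoxy group, a methyl group and a hydrogen.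

What stands on the right? A single neutral molecule, `CO[C@@H](C)[C@H:4]1[S:7][N:9]=[C:3](C)[O:1]1`, with a five-membered ring of one oxygen, one nitrogen, one sulfur and two carbons.

What sits at the reacting atoms in that product? C4 holds S7, O1, its hydrogen and the side chain, and it is drawn as a new stereocentre. C3 bears its methyl group. N9 and S7 carry no formal charge.

The comparison is of electronic energies in the gas phase; the two levels differ in how the energy is computed, not in the structures: the geometries are those of B3LYP-D3(BJ)/def2-SVP; by reaction energy is meant the difference between the separate, relaxed molecules of the two sides. This step's reaction energy reads -29.5 kcal/mol at B3LYP/def2-SVP and -36.0 kcal/mol at B3LYP-D3(BJ)/def2-SVP; that is a shift of -6.5 kcal/mol. For this class (63 counted steps), the shift has a median of -7.3 kcal/mol, eight of ten from -9.4 kcal/mol to -5.6 kcal/mol; among those counted, this step lies inside that span. For a further step of this class, the estimate of the reaction energy at B3LYP-D3(BJ)/def2-SVP is the value at B3LYP/def2-SVP less 7.3 kcal/mol, usually to within 2.1 kcal/mol, that span's farthest reach from its median; the margin tells how well the one level can stand in for the other in this class, not how accurate either is. This step by the rule: -29.5 kcal/mol less 7.3 kcal/mol comes to -36.8 kcal/mol; the value computed at B3LYP-D3(BJ)/def2-SVP is -36.0 kcal/mol; the difference, 0.8 kcal/mol, is inside the margin.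

How often such an estimate holds was counted on some computed cases of the class; for further cases it may hold less often.

On the same geometries the more reliable ωB97M-V/def2-TZVP gives this step a reaction energy of -43.0 kcal/mol.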